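`COC[C@@H:1]1[CH:2]=[C:6](OC)[C:4]1=O>>COC/[CH:1]=[CH:2]/[C:6](OC)=[C:4]=O`

`CO[C:6]1=[CH:2][C@@H:1](F)[C:4]1=O>>CO[C:6](/[CH:2]=[CH:1]/F)=[C:4]=O`

Read from left to right, both reactions drawn here are of one class: each is an electrocyclic ring opening of a cyclobutenone to a vinylketene.

The single change between the two structures is the group on C1: the methoxymethyl member carries a methoxymethyl group there, the fluoro member a fluorine atom. Everything else in the two reactants is alike. Each is a cyclobutenone, a ring of four carbons holding a ketone and one carbon-carbon double bond. Going round the ring, C1 bears its group and one hydrogen and is a stereocentre; C2 bears a hydrogen and is double-bonded to C6; C6 bears a methoxy group; C4 is the carbonyl carbon, bonded to C6 and back to C1. In both members the one bond that breaks is C4-C1, a single bond of the ring, and no new bond forms between separate atoms. In the same step C2-C1 rises to a double bond, C6-C2 drops to a single bond, and C4-C6 rises to a double bond. The changed group stands directly on C1, an atom that loses a ring bond. Each product is an open-chain vinylketene: C4 is now the ketene carbon, double-bonded to both C6 and its oxygen, and the alkene C2-C1 is drawn trans.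

All barriers here are electronic energies in the gas phase; a gap is called only where it is larger than 1.0 kcal/mol; each structure is the one optimised at B3LYP-D3(BJ)/def2-SVP, whatever the level of its energy; for either member a barrier is the height above the reactant at its lowest located minimum.

The methoxymethyl member comes to a barrier of 29.3 kcal/mol at B3LYP-D3(BJ)/def2-SVP, the fluoro member to one of 27.8 kcal/mol; between the two lies a gap of 1.5 kcal/mol, the fluoro member being the lower.

At ωB97M-V/def2-TZVP, the methoxymethyl member has a barrier of 33.1 kcal/mol and the fluoro member one of 32.3 kcal/mol, a gap of 0.8 kcal/mol: too close to call.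

Set against B3LYP-D3(BJ)/def2-SVP, ωB97M-V/def2-TZVP moves the methoxymethyl member's barrier by +3.8 kcal/mol and the fluoro member's by +4.5 kcal/mol; with its sign, as the fluoro member's barrier less the methoxymethyl member's, the gap reads -1.5 kcal/mol and then -0.8 kcal/mol: a move of 0.7 kcal/mol.

Over 350 counted pairs, made of 307 reactions of this class, a barrier's move has a median size of 3.1 kcal/mol, a gap's move one of 0.5 kcal/mol, and eight of ten gaps move by no more than 0.9 kcal/mol; counted over the 237 pairs whose gap is called at B3LYP-D3(BJ)/def2-SVP: the same order at ωB97M-V/def2-TZVP in 192, the other order in none, too close to call in 45; this pair is among those counted.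

If a further pair of this class is in question, carry the gap over from B3LYP-D3(BJ)/def2-SVP to ωB97M-V/def2-TZVP unchanged and allow 0.9 kcal/mol, which covers eight cases of ten; against a gap's 0.5 kcal/mol, a barrier's own median move is 3.1 kcal/mol: twice as much or more; the 0.9 kcal/mol comes from the spread of the gaps' moves and says nothing of the error of either level.

Here the gap moves by 0.7 kcal/mol, which is within the allowance of 0.9 kcal/mol; the order of the two is called at B3LYP-D3(BJ)/def2-SVP and too close to call at ωB97M-V/def2-TZVP.

How often such an estimate holds was counted on some computed cases of the class; for further cases it may hold less often.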